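What did the forecaster have in hand? It had the drawn structures, the bonds that change, the level and the medium, and no number from any calculation. Those structures deserve to be set down before anything is claimed about them: `CC(C)[C:6](C)=[C:3]=O.CC(F)=[C:4]=[O:5]>>C/C(F)=[C:4]1/[C@:6](C)(C(C)C)[C:3](=O)[O:5]1`. The step drawn here, read from left to right, is a [2+2] cycloaddition of two ketenes to a 4-alkylidene beta-lactone (the diketene type). Partner A is `C[C:6](=[C:3]=O)C(C)C`, which bears C3 and C6, and partner B is `CC(F)=[C:4]=[O:5]`, which bears C4 and O5.

Some things can be read from the drawing beyond dispute. C6 carries a methyl and an isopropyl group. C4 is the central carbon of partner B, with O5 on one side and the fluorine-bearing carbon on the other. C6-C4 and C3-O5 are the two bonds that form. The product holds a four-membered ring. The drawing leaves three questions open: how far each bond has come at the saddle point, where that point sits on the path, and how high it lies.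

The forecaster reasoned that the methyl and isopropyl groups would make C6 the nucleophilic end of partner A. It reasoned that the fluorine would make C4 a better acceptor. It expected C6-C4 to lead, and it expected O5 to close the ring onto C3 subsequently. The forecaster concluded that C3-O5 should still be long at the transition state. The forecaster judged that the groups on C6 would make bending partner A costly, and that the better donor and acceptor would work the other way. It guessed a barrier set by that balance. It pictured one bond leading and the other trailing, and it judged the transition state central.

Now the tests, one at a time. What separates C6 and C4 at the saddle point? The optimised structure has a C6-C4 distance of 1.65 Å at the transition state. The forecast of 2.05 Å for C6-C4 was 0.40 Å too long. As a yardstick, the ring in the product has a C6-C4 distance of 1.52 Å at the product end of the path.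

And the other pair of atoms, C3 and O5? The computed saddle point places them at a C3-O5 distance of 2.57 Å at the transition state. The forecast of 2.45 Å for C3-O5 was 0.12 Å too short, which counts as a hit. The closed ring has a C3-O5 distance of 1.39 Å at the product end of the path.

Distances give geometry, and the amount of bonding is a separate question. Bond orders are Wiberg bond orders in the IAO basis and charges are IAO charges, at B3LYP-D3(BJ)/def2-SVP. The saddle point carries a bond order of 0.73 for C6-C4 at the transition state and a bond order of 0.10 for C3-O5. The drawn double bonds C6-C3 and C4-O5 need a look as well, and there the same structure has a bond order of 1.15 for C6-C3 and a bond order of 1.43 for C4-O5. Expressed as progress, C6-C4 has made 75% of its change in bond order, and C3-O5 has made 10% of its change in bond order. The two forming bonds have made 43% of their change in bond order on average, with a synchronicity of 0.24 at the transition state.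

Where on the path does that place the saddle point? The blind forecast that the transition state would be central holds: the transition state is central.

How much charge has moved between the molecules by this point? Partner A has given up 0.50 e of charge at the transition state, and partner B has taken up 0.50 e of charge at the transition state. Which pair of frontier orbitals lies closer? The gap from the HOMO of partner A to the LUMO of partner B at B3LYP-D3(BJ)/def2-SVP, 3.9 eV, is smaller than the gap from the HOMO of partner B to the LUMO of partner A at B3LYP-D3(BJ)/def2-SVP, 5.4 eV.

What does it cost to reach this geometry? Energies enter here, and their terms need fixing. Unless something else is named, an energy here is an electronic energy at ωB97M-V/def2-TZVP on geometries from B3LYP-D3(BJ)/def2-SVP in the gas phase, and a barrier is counted from the complex of the two partners. The 16.7 kcal/mol of electronic energy to distort partner A, the 32.8 kcal/mol of electronic energy to distort partner B and the electronic interaction energy of -46.6 kcal/mol between them add up to the barrier of 2.9 kcal/mol in electronic energy above the separated molecules at B3LYP-D3(BJ)/def2-SVP in the gas phase. Partner by partner, the electronic distortion energy of partner A at B3LYP-D3(BJ)/def2-SVP in the gas phase, 16.7 kcal/mol, is smaller than that of partner B, 32.8 kcal/mol.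

The path ends with a reaction energy of -43.0 kcal/mol in electronic energy between the minima at the two ends of the path at ωB97M-V/def2-TZVP//B3LYP-D3(BJ)/def2-SVP in the gas phase.

One question remains, the height of the step. The calculation gives a barrier of 9.6 kcal/mol in electronic energy above the complex of the two partners at ωB97M-V/def2-TZVP//B3LYP-D3(BJ)/def2-SVP in the gas phase. The blind forecast of 25.0 kcal/mol for the barrier in electronic energy above the complex of the two partners at ωB97M-V/def2-TZVP//B3LYP-D3(BJ)/def2-SVP in the gas phase was 15.4 kcal/mol too high.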